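`Brc1ccc(C[CH:1]=[O+:9][BH3-:4])cc1`

The bonds to account for are H4-C1 and B4-H4, in the reaction as drawn: `Brc1ccc(C[CH:1]=[O+:9][BH3-:4])cc1>>Brc1ccc(C[CH2:1][O:9][BH2:4])cc1`. As drawn, from left to right, this step is a hydride shift from boron to carbon in the Lewis adduct of a borane and a carbonyl compound.

The reactant is a single molecule built from two parts. The carbonyl part is an aldehyde: C1 carries one hydrogen, a double bond to O9 and a methylene group, and that methylene group links C1 to a benzene ring. The ring has six carbons and bears a bromine atom opposite the methylene group. The borane part is B4, which carries three hydrogens, H4 among them, and is bonded to O9. As drawn, O9 bears a formal positive charge and B4 a formal negative charge, and the molecule as a whole is neutral.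

Of the three hydrogens on B4, H4 is the one that changes partner. B4-H4 breaks and H4-C1 forms, and C1-O9 drops to a single bond. The line between O9 and B4 is drawn single on both sides of the arrow. The methylene group, the ring and the bromine atom are drawn unchanged. One molecule stands on each side of the arrow, and nothing joins or leaves.

New in the product is the bond H4-C1: C1 now bears two hydrogens and is a second methylene group, singly bonded to O9. B4 now bears two hydrogens and O9, three bonds in all, and the formal charges of the reactant are gone.

Counted from the reactant at its lowest located minimum; in this class one molecule passes through the saddle point; all at B3LYP-D3(BJ)/def2-SVP in the gas phase, the geometries and harmonic frequencies too. Added here is the change in zero-point energy, the energy that a molecule's vibrations keep even at absolute zero. A correction of -1.2 kcal/mol leads from 15.4 kcal/mol in electronic energy to 14.2 kcal/mol with zero-point energy. 177 reactions counted for the class: a median correction of -0.9 kcal/mol, four in five between -1.2 kcal/mol and -0.7 kcal/mol. A margin of 0.3 kcal/mol around the electronic barrier less 0.9 kcal/mol took in at least four in five of these reactions: keep it for a further reaction. Here: 15.4 kcal/mol less 0.9 kcal/mol leaves 14.5 kcal/mol, against 14.2 kcal/mol computed: 0.3 kcal/mol apart, inside the margin.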